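Which groups sit at the reacting atoms of `CC[S:9]([CH2:6][CH3:1])=[N:5]S(=O)(=O)c1ccco1>>[CH2:1]=[CH2:6].CC[S:9][NH:5]S(=O)(=O)c1ccco1`? The sulfur S9 bears two ethyl groups and a double bond to the nitrogen N5, and N5 bears a sulfonyl group.

The step drawn here, read from left to right, is a syn elimination of a sulfilimine over five centres, the nitrogen taking the beta hydrogen, giving an alkene and a sulfenamide.

What does the left side hold? It holds one molecule, the sulfilimine `CC[S:9]([CH2:6][CH3:1])=[N:5]S(=O)(=O)c1ccco1`. In the labelled ethyl group, C6 is the methylene carbon bonded to S9, and C1 is the methyl carbon, with H1 among its three hydrogens. The sulfonyl group on N5 ends in a furan ring, joined through the ring carbon next to the ring oxygen.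

What does the right side hold? It holds two molecules: ethene `[CH2:1]=[CH2:6]`, built from C1 and C6, and the sulfenamide `CC[S:9][NH:5]S(=O)(=O)c1ccco1`, which contains S9 and N5.

Which bonds are new, and which are gone? H1-N5 forms as the new bond on the product side. H1-C1 breaks. C6-S9 breaks as well. C1-C6, a single bond in the sulfilimine, rises to a double bond in ethene. The link between sulfur and nitrogen is drawn double on the left and single in the sulfenamide.

Where does the moving hydrogen end up? The former H1 sits on N5 in the sulfenamide, beside the sulfonyl group.

A reaction energy here is the product side's energy less the reactant side's, taken between the separate, relaxed molecules of the two sides; the class is one in which one molecule becomes two; the geometries, the harmonic frequencies and the energies all come from one level, B3LYP-D3(BJ)/def2-SVP in the gas phase. This step's reaction energy is 2.1 kcal/mol in electronic energy and -0.7 kcal/mol with zero-point energy: a correction of -2.8 kcal/mol. Every vibration keeps some energy even at absolute zero, its zero-point energy, and the correction is the change of that energy; where one molecule splits, some of its vibrations turn into translation and rotation of the two parts, which takes from the product side's zero-point energy. Taking every class together, over 8,900 computed steps in which one molecule becomes two, none larger than 27 non-hydrogen atoms, the corrections centre on a median of -3.7 kcal/mol, with four in five between -5.0 kcal/mol and -2.4 kcal/mol; for any such step of a class not counted here the rule by the count of molecules says: take 3.7 kcal/mol off its electronic reaction energy; margin 1.3 kcal/mol. Among 95 counted steps of this class the median correction is -2.6 kcal/mol; -3.0 kcal/mol to -2.3 kcal/mol holds four in five; this step's own correction lies inside that range. The reaction energy with zero-point energy of a further step of this class is estimated as its electronic reaction energy less 2.6 kcal/mol, the margin being 0.4 kcal/mol, and at least four in five of the counted corrections lie that near the median; neither margin says how accurate a reaction energy is at this level: each measures the spread of the correction. On this step the rule by the count of molecules gives -1.6 kcal/mol against -0.7 kcal/mol computed: 0.9 kcal/mol apart, inside the count's margin of 1.3 kcal/mol. Worked with the class's median, 2.1 kcal/mol less 2.6 kcal/mol comes to -0.5 kcal/mol, which lies 0.2 kcal/mol from the computed -0.7 kcal/mol, inside the class's margin of 0.4 kcal/mol; here the class's rule comes nearer. B3LYP-D3(BJ)/def2-SVP puts this step's electronic reaction energy too low: on the same geometries ωB97M-V/def2-TZVP gives +7.6 kcal/mol. With zero-point energy that makes +4.8 kcal/mol, which is uphill, not downhill.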